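The reaction as drawn is `C=[C:2]=[CH:7][C:1](N)(N)[N:6](C)C>>C=[C:2]([CH:7]=[C:1](N)N)[N:6](C)C`. On the left, C1 is a saturated carbon with four neighbours: two amino groups, the dimethylamino group attached through its nitrogen N6, and C7. So three nitrogen atoms sit on this one carbon. C7 bears one hydrogen and is doubly bonded to C2, and C2 is doubly bonded in turn to a methylene end. The reactant is therefore an allene, with C2 as its central carbon, and C2 carries neither hydrogen nor nitrogen. By its class are meant the steps of two public data sets, computed anew, that share its pattern of bonds formed, broken and changed in order between the same elements.

Two sigma bonds are at stake, and both involve N6. N6-C1 breaks. N6-C2 forms. The dimethylamino nitrogen thus changes carbon, from C1 to C2, and C7 stands between those two carbons in both structures, with no bond to N6 on either side. The bonds of the carbon chain answer to this change. C2-C7 drops to a single bond. C1-C7 rises to a double bond. The bond from C2 to the methylene end is drawn double on both sides, and it is absent from the list of bonds that change. N6 keeps its two methyl groups, the two amino groups stay on C1, and C7 has one hydrogen in both structures. Both structures are drawn without formal charges. At the saddle point the reacting atoms N6, C1, C7 and C2 form a ring of four atoms. The product is a diene: C2 now bears the dimethylamino group beside its methylene end, and C1 bears the two amino groups as its only substituents.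

Gas phase, electronic energies, barriers from the minimum at the reactant end of the path; the geometries come from B3LYP-D3(BJ)/def2-SVP. From M06-2X/def2-TZVP to ωB97M-V/def2-TZVP this step's barrier goes from 34.7 kcal/mol to 33.6 kcal/mol: by -1.1 kcal/mol. The class's own record, 181 steps computed alike: a median move of -1.5 kcal/mol, eight of ten from -2.2 kcal/mol to -0.9 kcal/mol: this step lies inside that span. In eight of ten or more of these steps the class's median, added to the barrier at M06-2X/def2-TZVP, gave the barrier at ωB97M-V/def2-TZVP to within 0.7 kcal/mol: on a next step of the class computed alike allow for that much. This step's own sum, 33.2 kcal/mol, misses its barrier at ωB97M-V/def2-TZVP by 0.4 kcal/mol: within the allowance; without the median added the miss is 1.1 kcal/mol; this step is itself among the 181 steps counted.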